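`C/[C:6]([CH:9]=[C:2]=O)=[CH:3]\O`

Four carbon atoms, C2, C9, C3 and C6, make up the ring of reacting atoms at the saddle point of this step. The starting structure `C/[C:6]([CH:9]=[C:2]=O)=[CH:3]\O` carries a ketene unit at one end, with C2 as its central carbon and C9 next to it, and a hydroxy-substituted alkene at the other end, C6 to C3, where C6 also bears the methyl group. C9 and C6 are already joined. In the product `C[C:6]12[C:2](=O)[CH:9]1[CH:3]2O` two new bonds appear: C6-C2 forms and C3-C9 forms. As drawn, C6-C3 drops to a single bond and C9-C2 drops to a single bond, while the carbonyl group on C2 and the hydroxy group on C3 are kept. The open chain thus becomes a bicyclic ketone made of two three-membered rings that share the bond between C6 and C9.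

The saddle point and the minima on both sides of it were optimised at B3LYP-D3(BJ)/def2-SVP; every other level enters as a single point on those geometries. Three questions are then open for this case. How high is the barrier at the geometry's own level? What does the dispersion term contribute to it? How far does the number move when the level is changed?

On conventions, what follows is electronic energy at B3LYP-D3(BJ)/def2-SVP in the gas phase wherever nothing else is named, with each barrier counted from the minimum at the reactant end of the path. For the closure itself the calculation finds a barrier of 51.2 kcal/mol in electronic energy above the minimum at the reactant end of the path at B3LYP-D3(BJ)/def2-SVP in the gas phase, and the product side is described by a reaction energy of 25.3 kcal/mol in electronic energy between the minima at the two ends of the path at B3LYP-D3(BJ)/def2-SVP in the gas phase.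

With the dispersion term left out, the same structures give a barrier of 51.3 kcal/mol in electronic energy above the minimum at the reactant end of the path at B3LYP/def2-SVP//B3LYP-D3(BJ)/def2-SVP in the gas phase. Here at B3LYP-D3(BJ)/def2-SVP, in electronic energy, the D3(BJ) dispersion term moves the barrier, counted from the minimum at the reactant end of the path, by 0.1 kcal/mol, which counts as about the same. The companion value for the two ends of the path is a reaction energy of 24.9 kcal/mol in electronic energy between the minima at the two ends of the path at B3LYP/def2-SVP//B3LYP-D3(BJ)/def2-SVP in the gas phase.

The remaining level yields a barrier of 49.9 kcal/mol in electronic energy above the minimum at the reactant end of the path at M06-2X/def2-TZVP//B3LYP-D3(BJ)/def2-SVP in the gas phase, beside a reaction energy of 20.9 kcal/mol in electronic energy between the minima at the two ends of the path at M06-2X/def2-TZVP//B3LYP-D3(BJ)/def2-SVP in the gas phase. For this one saddle point, going from B3LYP-D3(BJ)/def2-SVP to M06-2X/def2-TZVP//B3LYP-D3(BJ)/def2-SVP, in electronic energy in the gas phase, lowers the barrier, counted from the minimum at the reactant end of the path, by 1.3 kcal/mol.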